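Four labelled atoms carry the change in `C/[N:9]=[C:3](\c1cc(F)cc(F)c1)[O:4][C:1](C)=O>>C[N:9]([C:3](c1cc(F)cc(F)c1)=[O:4])[C:1](C)=O`.

The step drawn here, read from left to right, is a Mumm rearrangement.

What sits on each reacting atom in the reactant? N9 bears a methyl group and is joined to C3 by a double bond. C3 bears a difluorophenyl ring, with both fluorines meta to the point of attachment, and a single bond to O4. O4 links C3 to C1, the carbonyl carbon of an acetyl group. C1 also bears a methyl group and a carbonyl oxygen that has no label. The molecule is an isoimide, neutral and without formal charges. The double bond between N9 and C3 is drawn with a defined arrangement: the methyl group on N9 stands cis to the ring and trans to O4.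

Which bonds change? One bond forms and one breaks, and both are at C1: N9-C1 forms and O4-C1 breaks. C1 keeps its methyl group and its carbonyl oxygen, and the acetyl group passes from O4 to N9 across the chain of O4, C3 and N9. Within that chain, C3-O4 rises to a double bond and C3-N9 drops to a single bond. The ring on C3 and the methyl group on N9 stay where they are, and neither fluorine is involved.

What is new in the product? N9 now bears three carbon substituents, each by a single bond: the methyl group, the acetyl group and the aroyl group, whose carbonyl oxygen is O4. The product `CC(=O)N(C)C(=O)c1cc(F)cc(F)c1` is an imide, an isomer of the reactant.

Gas phase, electronic energies, barriers from the reactant at its lowest located minimum; the geometries come from B3LYP-D3(BJ)/def2-SVP. 17.6 kcal/mol at B3LYP-D3(BJ)/def2-SVP, 20.3 kcal/mol at ωB97M-V/def2-TZVP: this step's barrier moves by +2.7 kcal/mol between the two. Eight of ten of the 96 steps of its class computed alike show a move between +0.8 kcal/mol and +2.7 kcal/mol, with a median of +1.9 kcal/mol: this step lies at the upper edge of that span. The barrier at B3LYP-D3(BJ)/def2-SVP with the class's median added came within 1.1 kcal/mol of the barrier at ωB97M-V/def2-TZVP in eight of ten or more of these steps: allow for as much on a next step of the class. On this step itself 17.6 kcal/mol with the median added gives 19.5 kcal/mol, 0.8 kcal/mol from the 20.3 kcal/mol at ωB97M-V/def2-TZVP: within that allowance; without the median added the miss is 2.7 kcal/mol; this step is one of the 96 steps counted.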